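Start with the ring in `COc1ccccc1[C:6]1=[CH:5][CH:8]=[CH:2][C@H:7]1[SiH3:3]`. It has five carbons: C2, C5, C6, C7 and C8. C7 is the one saturated ring carbon, and it carries the silyl group, Si3, plus one hydrogen. Its two ring neighbours are what to look at. C2 carries one hydrogen and no other group. C6 carries the ortho-methoxyphenyl group. The double bonds as drawn are C5-C6 and C2-C8, with C5-C8 the single bond between them.

The silicon has two neighbouring carbons to go to, and both paths break Si3-C7. Path 1 takes the silyl group to C2: `COc1ccccc1[C:6]1=[CH:5][CH:8]=[CH:2][C@H:7]1[SiH3:3]>>COc1ccccc1[C:6]1=[CH:7][C@H:2]([SiH3:3])[CH:8]=[CH:5]1`. Si3-C2 forms, Si3-C7 breaks, C7-C6 and C8-C5 rise to double bonds, and C2-C8 and C5-C6 drop to single bonds. Path 2 takes the silyl group to C6: `COc1ccccc1[C:6]1=[CH:5][CH:8]=[CH:2][C@@H:7]1[SiH3:3]>>COc1ccccc1[C@@:6]1([SiH3:3])[CH:5]=[CH:8][CH:2]=[CH:7]1`. Si3-C6 forms, Si3-C7 breaks, C7-C2 and C5-C8 rise to double bonds, and C6-C5 and C8-C2 drop to single bonds. The reactants drawn for the two paths are mirror images, and either enantiomer can take either path. Reading the products as drawn, path 1 leaves the aryl group on a doubly bonded C6 with the silyl group on C2. Path 2 puts both groups on a saturated C6.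

From the structures one would expect the whole contrast to come from the aryl group. The forecaster pictured the silicon bridging the old and the new carbon on both paths. On path 2 the arriving silicon would push C6 toward a tetrahedral shape. The aryl ring would then leave the plane and lose its conjugation with the diene. The forecaster reasoned that the methoxy group would make the aryl group effectively larger against the silyl group. On path 1 the receiving carbon C2 should stay open, and the aryl group should keep its conjugation. The forecaster expected that path 1 would have the lower barrier by a clear gap.

Unless something else is named, an energy here is an electronic energy at ωB97M-V/def2-TZVP on geometries from B3LYP-D3(BJ)/def2-SVP in the gas phase, and a barrier is counted from the reactant at its lowest located minimum. The blind forecast that path 1 would have the lower barrier does not hold: the barrier in electronic energy above the reactant at its lowest located minimum at ωB97M-V/def2-TZVP//B3LYP-D3(BJ)/def2-SVP in the gas phase on path 2, 11.0 kcal/mol, is lower than that on path 1, 12.6 kcal/mol. On the margin, the blind forecast of 4.0 kcal/mol for the gap by which path 1 would lie below the other, both barriers taken in electronic energy above the reactant at its lowest located minimum at ωB97M-V/def2-TZVP//B3LYP-D3(BJ)/def2-SVP in the gas phase, came out 5.6 kcal/mol too large.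

Now to the transition states, taking the two silicon bonds of each path in turn. The bond orders are of Wiberg's kind, in the IAO basis and the charges are IAO charges, at B3LYP-D3(BJ)/def2-SVP. Si3-C2 has made 50% of its change in bond order at the transition state of path 1, and Si3-C7 has made 50% of its change in bond order. Si3-C6 has made 56% of its change in bond order at the transition state of path 2, and Si3-C7 has made 59% of its change in bond order. Si3-C7 and Si3-C6 are about equally far along at the transition state of path 2. The transition state is central in both paths.

Now the two barriers side by side. Path 2 is favoured over path 1, of the paths computed: the barrier in electronic energy above the reactant at its lowest located minimum at ωB97M-V/def2-TZVP//B3LYP-D3(BJ)/def2-SVP in the gas phase of path 2 lies 1.6 kcal/mol below that of path 1.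

What differs between the two saddle points? Si3-C7 is the bond both paths share. Set side by side, the share of its change in bond order that Si3-C7 has made at the transition state of path 2, 59%, is larger than that at the transition state of path 1, 50%. The receiving carbons are C2 and C6, and the calculation has a charge of -0.24 e on C2 at the transition state of path 1 and a charge of -0.11 e on C6 at the transition state of path 2. The two paths are about the same in the charge on Si3 and the charge on C7, all at the transition state.

Next, the ends of the two shifts, with the aryl and silyl groups on separate carbons on one side and on C6 together on the other. For the whole shift, the reaction energy in electronic energy between the separate, relaxed molecules of the two sides at ωB97M-V/def2-TZVP//B3LYP-D3(BJ)/def2-SVP in the gas phase on path 2, 5.2 kcal/mol, is higher than that on path 1, 1.4 kcal/mol. One more pair of barriers, on the same geometries: the barrier in electronic energy above the reactant at its lowest located minimum at B3LYP-D3(BJ)/def2-SVP in the gas phase on path 1, 14.7 kcal/mol, and that on path 2, 13.8 kcal/mol, are about the same.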